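Bonds to make and break, read off `CC(=O)[C:8]#[N+:5][O-:9].C[C:6]#[C:7]C=O>>CC(=O)[c:8]1[n:5][o:9][c:6](C)[c:7]1C=O`: C8-C7 and O9-C6 are the two new bonds, and no bond breaks outright. C8-N5 is a triple bond as drawn in the nitrile oxide `CC(=O)[C:8]#[N+:5][O-:9]` and a ring bond in the product. C7-C6 is a triple bond as drawn in the alkyne `CC#CC=O` and likewise a ring bond in the product. N5-O9 is drawn as a single bond on both sides.

Now what is attached to what. In the nitrile oxide the chain runs from the acetyl group through C8 and N5 to O9: C8 carries the acetyl group, N5 carries the formal plus charge and O9 the formal minus charge. In the alkyne, C6 carries the methyl group and C7 carries the formyl group, and these two carbons are the only atoms of that partner that get a new bond. So the three-atom unit C8, N5, O9 takes up the two-atom unit C7, C6 at both of its ends: C8 bonds to C7, and O9 bonds to C6. Note the pairing as drawn: the carbon with the acetyl group joins the carbon with the formyl group, and the oxygen joins the carbon with the methyl group.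

Walking round the product ring gives C8, N5, O9, C6, C7 and back to C8, a five-membered ring with N5 and O9 as neighbours, an isoxazole. The acetyl group stays on C8, the methyl group on C6 and the formyl group on C7. No hydrogen moves, and every atom of both reactants ends up in the one product.

All of this is one reaction step, with one saddle point on the way from the complex of the partners to the product. At that saddle point the reacting atoms C8, N5, O9, C6 and C7 form a ring of five atoms. How high is the barrier to that saddle point?

Energies are electronic, at B3LYP-D3(BJ)/def2-SVP; the barrier is counted from the complex of the two partners; each number in a solvent rests on single points at the gas-phase geometries and is set against the gas phase; 0.5 kcal/mol or less counts as about the same. The calculation gives a barrier of 17.4 kcal/mol in the gas phase. With the conductor-like model, acetonitrile lowers the barrier by 1.9 kcal/mol; toluene lowers it by 1.0 kcal/mol. With SMD, acetonitrile lowers the barrier by 2.0 kcal/mol; toluene lowers it by 0.8 kcal/mol. The conductor-like model and SMD lie within 0.5 kcal/mol of each other in the barrier, for each solvent. By charge is meant the IAO charge. The labelled atoms are C8, N5 and O9 of the nitrile oxide and C6 and C7 of the alkyne; at them C8-C7 and O9-C6 are the new bonds, and the bonds whose order changes are N5-O9, C8-N5 and C7-C6. At the transition state the labelled atoms bear 0.17 e less charge, signs aside, than at the reactant end of the path. Take 100 steps computed alike whose labelled atoms bear over 0.10 e less charge, signs aside, at the transition state: acetonitrile in the conductor-like model lowers the barrier in 31 of them, leaves it about the same in 38 and raises it in 31; this step is among the 31 with the lower barrier; in SMD acetonitrile lowers this step's barrier.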